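`C[C:7]1(C)[S:6][CH:5]=[CH:9][CH:3]=[C:2]1c1ccccc1>>C[C:7](C)=[C:2](c1ccccc1)/[CH:3]=[CH:9]\[CH:5]=[S:6]`

`CCC(=O)[C:2]1=[CH:3][CH:9]=[CH:5][S:6][C:7]1(C)C>>CCC(=O)[C:2](/[CH:3]=[CH:9]\[CH:5]=[S:6])=[C:7](C)C`

The two reactions shown share their class: either one, taken from left to right as drawn, is a six-electron ring opening of a 2H-thiopyran, in which the bond from sulfur to the saturated ring carbon breaks, to an open-chain thiocarbonyl compound with a cis middle double bond.

The phenyl member and the propanoyl member both have a six-membered ring with one sulfur atom on the left-hand side. Read round from sulfur, that ring is S6, C5, C9, C3, C2, C7 and back to S6, with double bonds at C9-C5 and C2-C3. C7 is the saturated carbon and carries two methyl groups. The right-hand side of each reaction is an open chain, with C7 and its two methyl groups at one end and S6 at the other. S6-C7 breaks, and no new bond joins atoms that were unconnected on the left. S6-C5 rises to a double bond, C7-C2 rises to a double bond, and C3-C9 rises to a double bond. C2-C3 drops to a single bond, and C9-C5 drops to a single bond. The one changed group stands on C2: a phenyl ring in the phenyl member, and a propanoyl group, joined through its carbonyl carbon, in the propanoyl member. C2 is itself an atom whose bonds change, and it is bonded to C7, one end of the broken bond. On the left-hand side the group sits on a ring carbon double-bonded to C3. On the right-hand side it sits on the same carbon, double-bonded to C7 and single-bonded to C3.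

Lower means further towards the negative; at 1.0 kcal/mol or less apart, two reaction energies are too close to call; both reaction energies are defined alike: the difference between the reactant and the product, each at its lowest located minimum, with the left-hand side subtracted; what is compared throughout is the electronic reaction energy at B3LYP-D3(BJ)/def2-SVP; the structures of reactants and products were optimised once, in the gas phase, and both media use them.

Taken in the gas phase, the reaction energy is 15.5 kcal/mol in the phenyl member's case and 18.3 kcal/mol in the propanoyl member's; the difference comes to 2.8 kcal/mol, and the lower value belongs to the phenyl member.

The reaction energies in a conductor-like polarizable continuum model of acetonitrile are 14.4 kcal/mol (the phenyl member) and 16.8 kcal/mol (the propanoyl member): the phenyl member is lower in reaction energy by 2.4 kcal/mol.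

The propanoyl member's reaction energy less the phenyl member's equals the energy of an exchange on paper, in which the propanoyl member's reaction runs forwards and the phenyl member's backwards.

As the medium changes, the phenyl member's reaction energy shifts by -1.1 kcal/mol, the propanoyl member's by -1.5 kcal/mol; with its sign, the difference is +2.8 kcal/mol before and +2.4 kcal/mol after the change, 0.4 kcal/mol apart.

In this class, where 222 pairs of 205 reactions are counted, the median sizes are 1.5 kcal/mol for the shift of a reaction energy and 0.6 kcal/mol for the change of a difference; in eight pairs out of ten the change stays at 1.3 kcal/mol or less; a lower member is named in the gas phase in 181 pairs; in the conductor-like model of acetonitrile that member stays lower in 173, gives way in none, and the call is too close in 8; this pair was itself counted.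

If a further pair from the class is to be judged, take the difference in the conductor-like model of acetonitrile to be its value in the gas phase: within 1.3 kcal/mol of that value eight times out of ten; of the 181 ranked pairs the ranking survives in 173; for a single reaction energy the median shift is 1.5 kcal/mol, two times the difference's 0.6 kcal/mol or more; the counts compare one setting with the other and give no verdict on the continuum model.

This pair's own difference changes by 0.4 kcal/mol between the two settings, within the rule's 1.3 kcal/mol; and the phenyl member keeps the lower reaction energy from the gas phase to the conductor-like model of acetonitrile.

How often such an estimate holds was counted on some computed cases of the class; for further cases it may hold less often.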